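In `FC(F)/[CH:7]=[CH:9]/[CH:4]=[CH:1]/CCC[CH:2]=[CH2:8]>>FC(F)[C@@H:7]1[CH2:8][C@@H:2]2CCC[C@@H:1]2[CH:4]=[CH:9]1`, a difluoromethyl group sits on C7, at one end of the two conjugated double bonds C7-C9 and C1-C4. The other end, C1, carries a chain of three methylene groups that runs to C2, and C2 is doubly bonded to the methylene end C8. The step drawn here, read from left to right, is an intramolecular Diels-Alder reaction. Two bonds form, C1-C2 and C7-C8. C4-C9 rises to a double bond; C1-C4 drops to a single bond, as do C7-C9 and C2-C8. The product `FC(F)[C@H:7]1[CH:9]=[CH:4][C@H:1]2CCC[C@H:2]2[CH2:8]1` holds a six-membered ring of C1, C2, C8, C7, C9 and C4, fused to a five-membered ring at C1-C2, and the difluoromethyl group stays on C7.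

The saddle point and the minima on both sides were optimised at B3LYP-D3(BJ)/def2-SVP, and at that saddle point the ring fusion is cis. Every other level here is a single point on those geometries. How high is the barrier at each level? How far does each value stand from the one at the geometry's own level?

Unless the sentence names something else, read every energy as electronic energy at B3LYP-D3(BJ)/def2-SVP in the gas phase and every barrier as measured from the reactant at its lowest located minimum. For the geometry's own level, the calculation arrives at a 21.2 kcal/mol barrier in electronic energy above the reactant at its lowest located minimum at B3LYP-D3(BJ)/def2-SVP in the gas phase. The first single point assigns the same saddle point a 23.4 kcal/mol barrier in electronic energy above the reactant at its lowest located minimum at M06-2X/6-31G(d)//B3LYP-D3(BJ)/def2-SVP in the gas phase. The second gives a 21.6 kcal/mol barrier in electronic energy above the reactant at its lowest located minimum at PBE0-D3(BJ)/def2-TZVP//B3LYP-D3(BJ)/def2-SVP in the gas phase. The third gives a 26.7 kcal/mol barrier in electronic energy above the reactant at its lowest located minimum at ωB97M-V/def2-TZVP//B3LYP-D3(BJ)/def2-SVP in the gas phase. The fourth gives a 26.9 kcal/mol barrier in electronic energy above the reactant at its lowest located minimum at ωB97X-D/6-311+G(d,p)//B3LYP-D3(BJ)/def2-SVP in the gas phase. The fifth gives a 28.1 kcal/mol barrier in electronic energy above the reactant at its lowest located minimum at ωB97X-D/def2-TZVP//B3LYP-D3(BJ)/def2-SVP in the gas phase.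

Now the reaction energies, taken between the same two minima. The geometry's own level assigns the step a -36.3 kcal/mol reaction energy in electronic energy between the reactant and the product, each at its lowest located minimum at B3LYP-D3(BJ)/def2-SVP in the gas phase. The single points, in the same sequence, begin with a -42.4 kcal/mol reaction energy in electronic energy between the reactant and the product, each at its lowest located minimum at M06-2X/6-31G(d)//B3LYP-D3(BJ)/def2-SVP in the gas phase. Next comes a -41.2 kcal/mol reaction energy in electronic energy between the reactant and the product, each at its lowest located minimum at PBE0-D3(BJ)/def2-TZVP//B3LYP-D3(BJ)/def2-SVP in the gas phase. The third entry is a -39.4 kcal/mol reaction energy in electronic energy between the reactant and the product, each at its lowest located minimum at ωB97M-V/def2-TZVP//B3LYP-D3(BJ)/def2-SVP in the gas phase. The fourth is a -39.8 kcal/mol reaction energy in electronic energy between the reactant and the product, each at its lowest located minimum at ωB97X-D/6-311+G(d,p)//B3LYP-D3(BJ)/def2-SVP in the gas phase. The fifth is a -38.4 kcal/mol reaction energy in electronic energy between the reactant and the product, each at its lowest located minimum at ωB97X-D/def2-TZVP//B3LYP-D3(BJ)/def2-SVP in the gas phase.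

What separates each single-point barrier from the value at the geometry's own level? Taking the levels in the same sequence, in electronic energy in the gas phase, the change from B3LYP-D3(BJ)/def2-SVP to M06-2X/6-31G(d)//B3LYP-D3(BJ)/def2-SVP raises the barrier, counted from the reactant at its lowest located minimum, by 2.2 kcal/mol. For the second single point, in electronic energy in the gas phase, the change from B3LYP-D3(BJ)/def2-SVP to PBE0-D3(BJ)/def2-TZVP//B3LYP-D3(BJ)/def2-SVP moves the barrier, counted from the reactant at its lowest located minimum, by 0.4 kcal/mol: the two values count as about the same. For the third, in electronic energy in the gas phase, the change from B3LYP-D3(BJ)/def2-SVP to ωB97M-V/def2-TZVP//B3LYP-D3(BJ)/def2-SVP raises the barrier, counted from the reactant at its lowest located minimum, by 5.5 kcal/mol. For the fourth, in electronic energy in the gas phase, the change from B3LYP-D3(BJ)/def2-SVP to ωB97X-D/6-311+G(d,p)//B3LYP-D3(BJ)/def2-SVP raises the barrier, counted from the reactant at its lowest located minimum, by 5.7 kcal/mol. For the fifth, in electronic energy in the gas phase, the change from B3LYP-D3(BJ)/def2-SVP to ωB97X-D/def2-TZVP//B3LYP-D3(BJ)/def2-SVP raises the barrier, counted from the reactant at its lowest located minimum, by 6.9 kcal/mol.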